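`F[C:2]F.COC(=O)c1ccc([C:3]#[C:1]C(F)(F)F)cc1`

Which bonds have to be made and which broken between the labelled atoms C1, C2 and C3 in `F[C:2]F.COC(=O)c1ccc([C:3]#[C:1]C(F)(F)F)cc1>>COC(=O)c1ccc([C:3]2=[C:1](C(F)(F)F)[C:2]2(F)F)cc1`? Two bonds form, C2-C3 and C2-C1. No bond breaks. C3-C1 is drawn as a triple bond on the left and as a double bond on the right, so this bond stays between the same two atoms and carries a different drawn order.

Which molecules meet? One partner is the carbene `F[C]F`, difluorocarbene, a single carbon atom with two fluorine atoms. The other partner is the alkyne `COC(=O)c1ccc(C#CC(F)(F)F)cc1`, whose triple bond stands inside the chain, with a substituent at each end. The product is `COC(=O)c1ccc(C2=C(C(F)(F)F)C2(F)F)cc1`, and it holds both partners in one molecule. As drawn, from left to right, this step is an addition of a singlet carbene to an alkyne (a cyclopropene forms).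

What sits on the carbene carbon? C2 carries the two fluorine atoms and, as drawn, nothing else. It has two bonds on the left and four on the right, and those four go to the two fluorine atoms, to C1 and to C3.

What sits on the alkyne carbons? C1 carries a trifluoromethyl group, so three fluorine atoms stand on the carbon next to C1. C3 carries a benzene ring. That ring bears a methyl ester group para to C3. Neither C1 nor C3 carries a hydrogen atom, and the two ends of the triple bond bear different groups.

What does the new ring look like as drawn? The product contains a three-membered ring, the cyclopropene of the class named above. The atoms of this ring are C1, C2 and C3, with C2 as its difluorinated carbon. C1 and C3 are joined by the double bond, and each keeps the group it carried in the alkyne: the trifluoromethyl group on C1, the benzene ring with its ester group on C3. The ester group and the benzene ring are drawn alike on both sides.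

Counted from the complex of the two partners, the energies are electronic, at B3LYP-D3(BJ)/def2-SVP in the gas phase; how far a bond has come is measured by the share made of its change in Wiberg bond order from end to end of the path. The step has a barrier of 3.9 kcal/mol and a reaction energy of -54.1 kcal/mol. The saddle point has C2-C3 at 2.70 Å (bond order 0.18) and C2-C1 at 2.15 Å (bond order 0.27). There the two forming bonds have come 22% of their way on the mean; in its class, 45 steps computed alike, the median is 26% and eight of ten lie between 18% and 31%: this step lies inside that span. Of these steps the half with a reaction energy of -66.8 kcal/mol or under has its saddle points at a median of 26%, the other half at 24%: 2 points apart, the more downhill half the further along, but step by step the tie runs the other way (a correlation of +0.56 between reaction energy and progress): in this class the two halves do not part clearly; this step is of the less downhill half. Beside two other classes computed alike, from the most downhill on, each with its median reaction energy and the median of how far the bonds have come at its saddle points: this step's class, 45 steps: -66.8 kcal/mol, 26%; a transfer of two hydrogens from an amine borane to an imine, 36 steps: -19.1 kcal/mol, 38%; a four-electron ring opening of a 1-azetine, 284 steps: -6.2 kcal/mol, 46%. A next step of this step's class has 8 points to allow for around the class's median: eight of ten or more of its steps keep within that.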